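`COCc1cccc[c:7]1-[c:4]1[n:3][o:9][c:1](=O)[o:6]1>>COCc1cccc[c:7]1[N:3]=[C:4]=[O:6].O=[C:1]=[O:9]`

`O=[c:1]1[o:9][n:3][c:4](-[c:7]2ccccc2Br)[o:6]1>>O=[C:1]=[O:9].Brc1cccc[c:7]1[N:3]=[C:4]=[O:6]`

Each of the two reactions drawn here, read from left to right, is a loss of carbon dioxide from a dioxazolone to an isocyanate (the Lossen type).

The single change between the two structures is one substituent on the benzene ring: the methoxymethyl member carries a methoxymethyl group where the bromo member carries a bromine atom. Each reactant is a benzene ring bearing a five-membered dioxazolone ring, which holds one nitrogen, two ring oxygens and two carbons. C7 is the benzene carbon joined to the heterocycle, and its partner there is C4. Going round the heterocycle from C4, the atoms are N3, O9, C1 and O6, and O6 is bonded back to C4. C1 also bears a carbonyl oxygen outside the ring. The same bonds change in both members. C7-N3 forms. C7-C4 breaks, N3-O9 breaks and C1-O6 breaks. C4-O6 rises to a double bond, and O9-C1 rises to a double bond. The changed group sits on the ring carbon next to C7, an atom that gains one bond and loses another; the group itself stands on none of the reacting atoms. The products of each reaction are carbon dioxide, built from C1, O9 and the carbonyl oxygen, and an aryl isocyanate, in which the chain of N3, C4 and O6 is attached to C7 through N3. The substituent stays on its ring carbon in the isocyanate.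

The two barriers have one kind of zero: the reactant at its lowest located minimum; the geometries come from the gas phase for both media; the kind of energy and the level stay the same throughout: electronic energy, at B3LYP-D3(BJ)/def2-SVP; no lower barrier is named where the two lie within 1.0 kcal/mol. The barriers in the gas phase are 41.5 kcal/mol for the methoxymethyl member and 38.8 kcal/mol for the bromo member; the bromo member's is the lower by 2.7 kcal/mol. In a conductor-like polarizable continuum model of toluene one finds a barrier of 40.3 kcal/mol for the methoxymethyl member and of 38.7 kcal/mol for the bromo member: the bromo member has the lower one, by 1.6 kcal/mol. Between the gas phase and the conductor-like model of toluene the two barriers move by -1.2 kcal/mol (the methoxymethyl member) and -0.1 kcal/mol (the bromo member): the gap (the bromo member's barrier less the methoxymethyl member's) goes from -2.7 kcal/mol to -1.6 kcal/mol and so moves by 1.1 kcal/mol. For the 269 pairs counted in this class, which 190 reactions make up, barriers move by 0.4 kcal/mol in the median, gaps by 0.2 kcal/mol, each taken without its sign; in eight of ten pairs the gap moves by 0.5 kcal/mol at most; of the 63 pairs whose gap is called in the gas phase, the order is kept in the conductor-like model of toluene by 54, turned round by none and too close to call for 9; the count holds this pair too. With a further pair of the class in view, take the gap in the gas phase as the estimate of the gap in the conductor-like model of toluene, usually to within 0.5 kcal/mol; a barrier by itself moves by 0.4 kcal/mol in the median, at least twice as far as a gap (0.2 kcal/mol); these numbers are on the change of medium alone, not on how true the continuum model is. Here the gap moves by 1.1 kcal/mol and so lies beyond the 0.5 kcal/mol that eight of ten keep; and the order stands: the lower barrier is the bromo member's in the gas phase and in the conductor-like model of toluene.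

How often such an estimate holds was counted on some computed cases of the class; for further cases it may hold less often.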